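`CC(C)(c1ccco1)[C:1]#[CH:6].C[BH:7]C>>CC(C)(c1ccco1)/[CH:1]=[CH:6]/[B:7](C)C`

`CC(C)(C1CC1)[C:1]#[CH:6].C[BH:7]C>>CC(C)(C1CC1)/[CH:1]=[CH:6]/[B:7](C)C`

One class holds both reactions shown: taken from left to right as drawn, either one is a hydroboration of an alkyne by a free monomeric borane, boron and hydrogen adding to one side over four centres.

One change separates the two structures: the 2-furyl member carries a 2-furyl ring, five ring atoms with one oxygen among them, where the cyclopropyl member carries a cyclopropyl ring of three carbons. Left-hand side of each reaction, two molecules: a terminal alkyne, with C1 joined to C6 by a triple bond and C6 carrying the terminal hydrogen, plus dimethylborane, where B7 holds two methyl groups and H7. Right-hand side, one molecule: an alkenylborane. It has two bonds that the left-hand side lacks. C6-B7 forms, which puts boron on the terminal carbon. C1-H7 forms, which puts the former boron hydrogen on the internal carbon. B7-H7 breaks. C6-C1 is drawn triple on the left and double on the right. Now the changed group. On the left-hand side it is bonded to a quaternary carbon bearing two methyl groups, and that carbon is bonded to C1. The right-hand side has it in the same place, with C1 now an alkene carbon. The ring is on no atom whose bonds change and next to none: one carbon stands between it and C1.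

Structures are not part of the comparison: reactants and products are those of B3LYP-D3(BJ)/def2-SVP, and so are the harmonic frequencies; either member's reaction energy is a difference between the separate, relaxed molecules of the two sides: right-hand side less left-hand side; the reaction energies compared come from the single level B3LYP-D3(BJ)/def2-SVP, for the gas phase; a difference of 1.0 kcal/mol or less is too close to call; above that, the lower reaction energy is the more negative or less positive one; in the free energies the temperature is 298.15 K and each molecule is an ideal gas at 1 atm; two molecules end as one in both reactions: translation and rotation are given up for vibration, a loss of entropy that the free energy counts and the electronic energy does not.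

Taken in electronic energy, the reaction energy is -54.9 kcal/mol in the 2-furyl member's case and -53.0 kcal/mol in the cyclopropyl member's; the difference comes to 1.9 kcal/mol, and the lower value belongs to the 2-furyl member.

The reaction energies in free energy are -39.0 kcal/mol (the 2-furyl member) and -37.7 kcal/mol (the cyclopropyl member); the 2-furyl member's reaction energy is the lower of the two, by 1.3 kcal/mol.

Subtracting the 2-furyl member's reaction energy from the cyclopropyl member's gives the energy of a formal exchange: the cyclopropyl member's reaction forwards, the 2-furyl member's backwards.

As the kind of energy changes, the 2-furyl member's reaction energy shifts by +15.9 kcal/mol, the cyclopropyl member's by +15.3 kcal/mol; with its sign, the difference is +1.9 kcal/mol before and +1.3 kcal/mol after the change, 0.6 kcal/mol apart.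

Within the class (90 counted pairs from 68 reactions), signs aside, the median is 15.7 kcal/mol for a reaction energy's shift and 0.4 kcal/mol for a difference's change, and 0.8 kcal/mol bounds the change in eight pairs out of ten; 57 pairs can be ranked in electronic energy, and in free energy the ranking is unchanged in 54, reversed in none and lost, as too close, in 3; this pair is one of the pairs counted for the class.

Given a further pair from this class, no correction is applied: the difference in electronic energy is taken over in free energy, and eight times out of ten that misses by 0.8 kcal/mol or less; the ranking is kept in 54 of 57 ranked pairs; a difference changes by 0.4 kcal/mol in the median, a reaction energy on its own shifts by 15.7 kcal/mol: at least twice as much; what is measured is the change of the kind of energy, not the error of the harmonic treatment.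

For this pair the rule is off by 0.6 kcal/mol, a miss within the 0.8 kcal/mol that covers eight pairs in ten; in electronic energy as in free energy, the lower reaction energy belongs to the 2-furyl member.

How often such an estimate holds was counted on some computed cases of the class; for further cases it may hold less often.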